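The question is which bonds separate the two sides of the step `F[C:9]F.COC(=O)O[CH:8]=[C:5](C)C>>COC(=O)O[C@H:8]1[C:9](F)(F)[C:5]1(C)C`, and where this step stands in its class.

On the left, C9 of `F[C:9]F` bears two fluorine atoms and no hydrogen. In `COC(=O)O[CH:8]=[C:5](C)C`, C8 bears one hydrogen and the oxygen of a methyl carbonate group, C5 bears two methyl groups, and a double bond joins C8 to C5. On the right stands `COC(=O)O[C@H:8]1[C:9](F)(F)[C:5]1(C)C`. As drawn, from left to right, this step is an addition of a singlet carbene to an alkene (cyclopropanation).

The molecule on the left with C9 is difluorocarbene, a neutral carbon with two bonds in all. Its partner is an alkene with three substituents on its double bond. The product is a cyclopropane, whose three-membered ring consists of C8, C9 and C5. Two bonds form, C9-C8 and C9-C5, and both start from the same carbene carbon, which ends up with four bonds. C8-C5 drops to a single bond. As drawn, no bond breaks. In the product, C8 has four different substituents, namely hydrogen, the carbonate oxygen, C9 and C5, and it is drawn with a defined configuration.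

The comparison is of electronic energies in the gas phase; the geometries come from B3LYP-D3(BJ)/def2-SVP and stay the same at both levels; by reaction energy is meant the difference between the separate, relaxed molecules of the two sides. The reaction energy of this step is -48.0 kcal/mol at M06-2X/def2-TZVP, -45.4 kcal/mol at ωB97M-V/def2-TZVP, a shift of +2.6 kcal/mol. Within the class, over 134 counted steps, the median shift is +2.9 kcal/mol and eight of ten fall between +2.3 kcal/mol and +3.4 kcal/mol; among those counted, this step lies inside that span. As to a further step of the class, the class's rule gives its reaction energy at ωB97M-V/def2-TZVP as the one at M06-2X/def2-TZVP plus 2.9 kcal/mol, give or take 0.6 kcal/mol (how far the span above reaches from its median); the margin is on the shift between the two levels alone, not on how accurate either level is. Worked on this step, -48.0 kcal/mol plus 2.9 kcal/mol makes -45.1 kcal/mol, against -45.4 kcal/mol at ωB97M-V/def2-TZVP; the difference, 0.3 kcal/mol, is inside the margin.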